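Take the labelled reaction `Clc1ccccc1-c1cccc([C:2]2=[CH:7][C:3](=[O:10])[C:5](=[O:8])[O:6]2)c1>>Clc1ccccc1-c1cccc([C:2]([CH:7]=[C:3]=[O:10])=[O:6])c1.[C-:5]#[O+:8]` and read off the bonds that have to be made and broken: O6-C5 and C5-C3 break, and the drawing shows no new bond between atoms that start apart. The step drawn here, read from left to right, is a loss of carbon monoxide from a furan-2,3-dione to an alpha-oxoketene. The molecule on the left has a ring of five atoms: C2, C7, C3, C5 and O6. O6 is the one oxygen inside that ring, joined to C2 and to C5. C3 and C5 are neighbouring carbonyl carbons: C3 carries O10 and C5 carries O8. C7 bears a hydrogen and is double-bonded to C2. C2 bears the aryl group, a benzene ring whose meta position carries a second benzene ring, and that outer ring has a chlorine ortho to the bond joining the two aryl rings. No atom of the aryl part carries a label, and none of its bonds stands among those that change. With O6-C5 and C5-C3 broken, the ring is open and C5 leaves with O8 as carbon monoxide, where C5-O8 is drawn as a triple bond. The other product is an open chain. O6-C2 rises to a double bond, which makes C2 a ketone carbon attached to the aryl group. C7-C2 drops to a single bond. C3-C7 rises to a double bond, which makes C3 the ketene carbon, drawn with a double bond to O10 on both sides of the arrow. C7 keeps its hydrogen and links C2 to C3.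

Gas phase, electronic energies, barriers from the reactant at its lowest located minimum; the geometries come from B3LYP-D3(BJ)/def2-SVP. Between B3LYP-D3(BJ)/def2-SVP and B3LYP-D3(BJ)/def2-TZVP this step's barrier moves by -3.0 kcal/mol: from 28.2 kcal/mol to 25.2 kcal/mol. For that change the class's median is -3.4 kcal/mol over 219 steps computed alike; eight of ten lie between -4.3 kcal/mol and -2.9 kcal/mol; this step lies inside that span. In eight of ten or more of these steps the class's median, added to the barrier at B3LYP-D3(BJ)/def2-SVP, gave the barrier at B3LYP-D3(BJ)/def2-TZVP to within 0.9 kcal/mol: on a next step of the class computed alike allow for that much. Tried on this step: 24.8 kcal/mol expected, 25.2 kcal/mol found at B3LYP-D3(BJ)/def2-TZVP: off by 0.4 kcal/mol, inside the allowance.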